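`[N-:6]=[N+:7]=[O:2].c1cc([C:1]#[CH:4])ccn1`

Which bonds does this step make and change, and what does the calculation give for its two sides?

The ring in which the bonds change has five atoms, in the order O2, N7, N6, C1, C4, and it appears in the reaction as drawn: `[N-:6]=[N+:7]=[O:2].c1cc([C:1]#[CH:4])ccn1>>c1cc(-[c:1]2[n:6][n:7][o:2][cH:4]2)ccn1`.

The step drawn here, read from left to right, is a 1,3-dipolar cycloaddition of nitrous oxide to an alkyne.

The first reactant, `[N-:6]=[N+:7]=[O:2]`, is an open chain of three atoms with N7 in the middle, drawn with two double bonds. N6 carries the formal negative charge, N7 carries the formal positive charge, and O2 is the uncharged end of the chain. The second reactant, `c1cc([C:1]#[CH:4])ccn1`, is a pyridine ring with an ethynyl group on the carbon opposite the ring nitrogen. Its triple bond C4-C1 joins the terminal carbon C4, which bears one hydrogen, to C1, which bears the pyridine ring.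

The product, `c1cc(-[c:1]2[n:6][n:7][o:2][cH:4]2)ccn1`, is one uncharged molecule, an oxadiazole with the pyridine ring attached. Two bonds are new on the product side: O2-C4 forms at one end of the chain, and N6-C1 forms at the other. No bond breaks outright. O2-N7 drops to a single bond. C4-C1 belongs to the new ring, where a Kekulé drawing gives it as a double bond. The formal charges on N6 and N7 are gone.

A reaction energy here is the product side's energy less the reactant side's, taken between the separate, relaxed molecules of the two sides; the class is one in which two molecules become one; a single level serves throughout, B3LYP-D3(BJ)/def2-SVP in the gas phase, for geometries and harmonic frequencies too; free energies are for ideal gases at 298.15 K, each species at 1 atm. The electronic reaction energy of this step, -44.7 kcal/mol, becomes -30.3 kcal/mol in free energy: the correction amounts to +14.4 kcal/mol. The entropy term alone comes to +12.0 kcal/mol: the product is one molecule where two moved and turned freely, and that motion is now vibration; the remaining +2.4 kcal/mol of the correction comes from zero-point energy and thermal enthalpy. Over 22,021 computed steps of every class in which two molecules become one (up to 28 non-hydrogen atoms), the corrections centre on a median of +18.1 kcal/mol, with four in five between +16.1 kcal/mol and +19.7 kcal/mol; for a similar step of a class not counted here: add 18.1 kcal/mol to its electronic reaction energy; margin 2.0 kcal/mol. That count is mostly of cycloadditions, though, and a whole class of any kind can lie outside its margin, often at about 15 kcal/mol. Set apart as this class, 56 counted steps show a median correction of +15.6 kcal/mol, with +14.5 kcal/mol to +16.6 kcal/mol for four in five; this step's own correction lies under that range. With the class known, add 15.6 kcal/mol to a further step's electronic reaction energy to get the one in free energy, with a margin of 1.1 kcal/mol, as far as that range reaches from the median; a margin here is on the correction alone, not on the reaction energy's own accuracy. For this step the count of molecules alone leads to -26.6 kcal/mol, the calculation to -30.3 kcal/mol: a gap of 3.7 kcal/mol, outside the count's margin of 2.0 kcal/mol. By the class's rule the estimate is -44.7 kcal/mol plus 15.6 kcal/mol, or -29.1 kcal/mol: a gap of 1.2 kcal/mol to the computed -30.3 kcal/mol, outside that rule's margin of 1.1 kcal/mol; the nearer estimate is the class's.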